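What is certain before any energy is in hand? The drawing: `Fc1cccc([C:5]([CH:8]=[C:7]=[O:2])=[O:9])c1.C[C:10]#[C:4]C>>C[c:10]1[o:9][c:5](-c2cccc(F)c2)[cH:8][c:7](=[O:2])[c:4]1C`. On the left, C7 is the ketene carbon, doubly bonded to O2 and to C8. C8 carries one hydrogen and joins C5, and C5 holds the carbonyl oxygen O9 and a phenyl ring with fluorine in the meta position. Each of the alkyne carbons C10 and C4 bears one methyl group. Which bonds have to change? O9-C10 forms and C7-C4 forms. The product carries a six-membered ring with one ring oxygen.

As drawn, from left to right, this step is a [4+2] cycloaddition of an alpha-oxoketene with an alkyne to a 4H-pyran-4-one.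

What can be inferred from this alone? The forecaster reasoned that the ketene carbon C7 would be strongly electrophilic. The forecaster judged that an unactivated internal alkyne would be a sluggish partner and that it would have to bend considerably. The forecaster concluded that the barrier would exceed that of a typical diene-alkene cycloaddition. The forecaster thought that the triple bond and the cumulated ketene would be high-energy motifs. It expected two new sigma bonds and a conjugated ring to make the step run downhill.

How high is the saddle point, and counted from where? Energies are given in electronic energy at ωB97M-V/def2-TZVP//B3LYP-D3(BJ)/def2-SVP in the gas phase, unless something else is named, and a barrier is counted from the separated molecules. The calculation finds a barrier of 20.7 kcal/mol in electronic energy above the separated molecules at ωB97M-V/def2-TZVP//B3LYP-D3(BJ)/def2-SVP in the gas phase. The blind forecast of 27.0 kcal/mol for the barrier in electronic energy above the separated molecules at ωB97M-V/def2-TZVP//B3LYP-D3(BJ)/def2-SVP in the gas phase came out 6.3 kcal/mol too high.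

Is bare electronic energy the right quantity to quote? Zero-point energy is the vibrational energy that a molecule keeps even at absolute zero. Counting it yields a barrier of 21.9 kcal/mol in electronic energy with zero-point energy above the separated molecules at ωB97M-V/def2-TZVP//B3LYP-D3(BJ)/def2-SVP in the gas phase. Enthalpy comes next, with a barrier of 21.1 kcal/mol in enthalpy above the separated molecules at ωB97M-V/def2-TZVP//B3LYP-D3(BJ)/def2-SVP in the gas phase. What does free energy say? The answer is a barrier of 34.6 kcal/mol in free energy (harmonic, 1 atm) above the separated molecules at ωB97M-V/def2-TZVP//B3LYP-D3(BJ)/def2-SVP in the gas phase. The standard state is the next choice to examine, and changing it brings a barrier of 32.7 kcal/mol in free energy (harmonic, 1 M) above the separated molecules at ωB97M-V/def2-TZVP//B3LYP-D3(BJ)/def2-SVP in the gas phase. Does the treatment of the low modes matter? Here the figure is a barrier of 32.7 kcal/mol in free energy (low modes after Grimme, 1 M) above the separated molecules at ωB97M-V/def2-TZVP//B3LYP-D3(BJ)/def2-SVP in the gas phase.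

Does the height depend on the method, with the geometries left alone? With the saddle point and the minima on both sides kept as optimised at B3LYP-D3(BJ)/def2-SVP, the barrier in electronic energy above the separated molecules in the gas phase comes to 13.1 kcal/mol at B3LYP-D3(BJ)/def2-SVP, 16.6 kcal/mol at B3LYP-D3(BJ)/def2-TZVP, 12.1 kcal/mol at PBE0-D3(BJ)/def2-SVP, 21.4 kcal/mol at ωB97X-D/def2-TZVP and 20.7 kcal/mol at ωB97M-V/def2-TZVP. Set against the geometry's own level, going from B3LYP-D3(BJ)/def2-SVP to ωB97X-D/def2-TZVP//B3LYP-D3(BJ)/def2-SVP, in electronic energy in the gas phase, raises the barrier, counted from the separated molecules, by 8.3 kcal/mol.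

What of a surrounding medium? Going from the gas phase to the SMD (solvation model based on density) continuum model of acetonitrile at B3LYP-D3(BJ)/def2-SVP, in electronic energy, raises the barrier, counted from the separated molecules, by 1.8 kcal/mol. For the other medium, going from the gas phase to the SMD (solvation model based on density) continuum model of toluene at B3LYP-D3(BJ)/def2-SVP, in electronic energy, raises the barrier, counted from the separated molecules, by 1.2 kcal/mol.

Where does the step lead? The path has a reaction energy in electronic energy between the minima at the two ends of the path at ωB97M-V/def2-TZVP//B3LYP-D3(BJ)/def2-SVP in the gas phase that comes to -49.4 kcal/mol. The two sides as free molecules have a reaction energy in electronic energy between the separate, relaxed molecules of the two sides at ωB97M-V/def2-TZVP//B3LYP-D3(BJ)/def2-SVP in the gas phase that comes to -55.6 kcal/mol. The blind forecast of -57.0 kcal/mol for the reaction energy in electronic energy between the separate, relaxed molecules of the two sides at ωB97M-V/def2-TZVP//B3LYP-D3(BJ)/def2-SVP in the gas phase came out 1.4 kcal/mol too low, which counts as a hit.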